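The forecaster could see the two drawn structures, the list of bonds that change, the method and the medium; it could see no energy, no distance and no bond order. The reactant `C[O:6][C:2]1(N)C[NH:5][CH2:3]1` is a four-membered ring of three carbon atoms and one nitrogen atom. Its ring carbon C2 carries a methoxy group through O6 and also an amino group. The ring nitrogen N5 is bonded to the methylene carbon C3, and C3 is in turn bonded to C2. The product `C[O:6][CH2:3][C@:2]1(N)C[NH:5]1` is a three-membered ring that contains C2 and N5, and C3 now stands outside that ring as the methylene of a methoxymethyl group. With labels the step reads `C[O:6][C:2]1(N)C[NH:5][CH2:3]1>>C[O:6][CH2:3][C@:2]1(N)C[NH:5]1`. Two bonds form and two bonds break. C2-N5 forms and C3-O6 forms. C2-O6 breaks and C3-N5 breaks. N5 and O6 therefore change places across the bond that joins C2 and C3, and that bond stays.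

The forecaster pictured the step as an exchange in which both migrating atoms would bridge C2 and C3 at once. It reasoned that such an exchange should be costly, since two bonds would have to be partly broken at once in a small array of atoms with poor overlap. The forecaster thought that the lone pair of the amino group could support positive character at C2 and would take something off the cost. The forecaster argued that the gas phase would offer no help to a polarised arrangement, so the barrier was expected to stay high. The forecaster judged that one small ring would be traded for another at little change in energy, so the saddle point was expected near the middle of the path. For the geometry, the forecaster expected a partly broken C3-N5 bond and a somewhat longer C3-O6 contact that would still be forming.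

The geometry comes before the energy. In the reactant minimum the optimised structure has a C3-N5 distance of 1.48 Å at the reactant end of the path. The ring of four reacting atoms at the saddle point shows a C3-N5 distance of 1.79 Å at the transition state. The forecast of 1.98 Å for C3-N5 is 0.19 Å longer than the calculated value. The contact between the methylene carbon and the methoxy oxygen is the next distance to ask about, and the saddle point has a C3-O6 distance of 2.08 Å. For this contact, the forecast of 2.10 Å for C3-O6 is 0.02 Å longer than the calculated value and counts as a hit. The other pair of distances in the ring completes the geometry, with a C2-N5 distance of 1.98 Å and a C2-O6 distance of 2.45 Å.

How far has each bond come? A convention is needed here: charges are IAO charges and bond orders are Wiberg bond orders in the IAO basis, at B3LYP-D3(BJ)/def2-SVP. For the bond from C2 to the methoxy oxygen, C2-O6 stands at 91% of its change in bond order at the transition state. For the ring bond at the methylene carbon, C3-N5 stands at 39% of its change in bond order. Of the two new bonds, C2-N5 stands at 28% of its change in bond order, and C3-O6 stands at 24% of its change in bond order. Over the whole set, the four forming and breaking bonds have made 45% of their change in bond order on average. On the place of the saddle point along the path, the blind forecast that the transition state would be central holds: the transition state is central.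

The height of the saddle point remains. On the energies: unless something else is named, an energy here is an electronic energy at M06-2X/def2-TZVP on geometries from B3LYP-D3(BJ)/def2-SVP in the gas phase, and a barrier is counted from the minimum at the reactant end of the path. The climb from `COC1(N)CNC1` comes out as an 81.1 kcal/mol barrier in electronic energy above the minimum at the reactant end of the path at M06-2X/def2-TZVP//B3LYP-D3(BJ)/def2-SVP in the gas phase. The blind forecast of 50.0 kcal/mol for the barrier in electronic energy above the minimum at the reactant end of the path at M06-2X/def2-TZVP//B3LYP-D3(BJ)/def2-SVP in the gas phase lies 31.1 kcal/mol under the calculated value.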